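`C=[C:8]1[N:3]=[C:9](C)N=[C:1]1C`

You start at the ring of four reacting atoms at the saddle point: C9, C1, C8 and N3. Where do they stand in the structures? Here is the reaction that holds them: `C=[C:8]1[N:3]=[C:9](C)N=[C:1]1C>>C=[C:8]=[N:3][C:9]1(C)N=[C:1]1C`. The steps of one class all share one pattern of changing bonds between the same elements; in this step a carbon-carbon bond forms, a carbon-carbon bond breaks, a carbon-nitrogen single bond becomes a double bond and a carbon-nitrogen double bond becomes a single bond; the members are steps that start from one molecule, taken from two public data sets and computed anew. In the steps of one class the same bonds change and the same ones share an atom; the members have at most 10 non-hydrogen atoms.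

What is the reactant? It is a five-membered ring of three carbons and two nitrogens: C8, N3, C9, an unlabelled nitrogen and C1, in that order round the ring. C8 carries a methylene group through an exocyclic double bond. C9 is double-bonded to N3 and carries a methyl group. C1 is double-bonded to the unlabelled nitrogen and carries the other methyl group. That nitrogen links C9 and C1, and you see no bond between these two carbons in the reactant.

Which bonds change? C1-C8 breaks, and C9-C1 is the new bond. C8-N3 rises to a double bond, and C9-N3 drops to a single bond.

What is new in the product? C9, C1 and the unlabelled nitrogen now form a three-membered ring. C9 bears four single bonds: to C1, to the ring nitrogen, to its methyl group and to N3. C1 bears its methyl group, its double bond to the ring nitrogen and its bond to C9. N3 bears a single bond to C9 and a double bond to C8, and C8 bears a second double bond, to the methylene carbon.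

In this class one molecule passes through the saddle point; its barriers here are measured from the minimum at the reactant end of the path, at B3LYP-D3(BJ)/def2-SVP, on that level's own geometries and harmonic frequencies, the gas ideal at 1 atm, 298.15 K. From electronic to Gibbs free energy a barrier adds three changes: zero-point energy, thermal enthalpy, and entropy times minus the temperature. This step's barrier: 99.5 kcal/mol in electronic energy, 93.7 kcal/mol in free energy; the correction is -5.8 kcal/mol. Four in five of 139 counted steps of the class show a correction from -4.0 kcal/mol to -0.6 kcal/mol, median -2.2 kcal/mol; this step's correction lies under that range. A margin of 1.8 kcal/mol around the electronic barrier less 2.2 kcal/mol took in at least four in five of these steps: keep it for a further step. For this step the median correction gives 97.3 kcal/mol, the computed barrier 93.7 kcal/mol: a gap of 3.6 kcal/mol, outside the margin.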